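Look at the two molecules as drawn before anything else. The diene `[CH2:3]=[CH:2][C:6](=[CH2:4])Cl` carries its chlorine on C6, an inner carbon, and its ends are the methylene carbons C3 and C4. In `O=C1[CH:8]=[CH:7]C(=O)O1` the double bond C8-C7 lies in a five-membered ring, and each of its carbons is joined to a carbonyl group. What must happen? C3-C8 forms and C4-C7 forms. C3-C2 drops to a single bond, C6-C4 drops to a single bond, C8-C7 drops to a single bond, and C2-C6 rises to a double bond. The result is `O=C1OC(=O)[C@@H]2CC(Cl)=CC[C@H]12`, reached through an endo transition state in which the reacting atoms make a ring of six.

How high is the climb? The forecaster reasoned that the two carbonyl groups make the anhydride a very good electron acceptor. It thought the chlorine a weak donor, so the two partners should suit each other electronically. The diene would have to pay something to reach its cisoid arrangement, the forecaster argued. For the reaction energy, the forecaster reasoned that two pi bonds traded for two sigma bonds should release much energy, and that the diene's lost conjugation would give some of it back.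

Now the convention: what follows is electronic energy at ωB97M-V/def2-TZVP on geometries from B3LYP-D3(BJ)/def2-SVP in the gas phase wherever nothing else is named, with each barrier counted from the separated molecules. For this saddle point you get a 14.2 kcal/mol barrier in electronic energy above the separated molecules at ωB97M-V/def2-TZVP//B3LYP-D3(BJ)/def2-SVP in the gas phase. On the height, the blind forecast of 14.0 kcal/mol for the barrier in electronic energy above the separated molecules at ωB97M-V/def2-TZVP//B3LYP-D3(BJ)/def2-SVP in the gas phase was 0.2 kcal/mol too low, which counts as a hit. The two sides of the equation are separated by a -47.5 kcal/mol reaction energy in electronic energy between the separate, relaxed molecules of the two sides at ωB97M-V/def2-TZVP//B3LYP-D3(BJ)/def2-SVP in the gas phase. The blind forecast of -37.0 kcal/mol for the reaction energy in electronic energy between the separate, relaxed molecules of the two sides at ωB97M-V/def2-TZVP//B3LYP-D3(BJ)/def2-SVP in the gas phase was 10.5 kcal/mol too high.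

From where else can you count? The two partners form a complex, and from that zero the calculation finds a 16.0 kcal/mol barrier in electronic energy above the complex of the two partners at ωB97M-V/def2-TZVP//B3LYP-D3(BJ)/def2-SVP in the gas phase. At the level of the geometries, counted from the complex of the two partners the barrier in electronic energy at B3LYP-D3(BJ)/def2-SVP in the gas phase is 3.9 kcal/mol higher than counted from the separated molecules. One caution: in a basis of this size each partner borrows the other's basis functions once the two are close, which lowers the complex and the transition state by a few kcal/mol against the separated molecules (basis-set superposition).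

What do other levels say about the same structures? Side by side, keeping the structures of the saddle point and of the minima on both sides as B3LYP-D3(BJ)/def2-SVP gave them, the barrier in electronic energy above the separated molecules in the gas phase is 7.1 kcal/mol at B3LYP-D3(BJ)/def2-SVP, 17.8 kcal/mol at B3LYP/6-31G(d), 15.6 kcal/mol at ωB97X-D/def2-TZVP and 14.2 kcal/mol at ωB97M-V/def2-TZVP. Taking the shifts one at a time, in electronic energy in the gas phase, the change from B3LYP-D3(BJ)/def2-SVP to B3LYP/6-31G(d)//B3LYP-D3(BJ)/def2-SVP raises the barrier, counted from the separated molecules, by 10.8 kcal/mol. Likewise, in electronic energy in the gas phase, the change from B3LYP-D3(BJ)/def2-SVP to ωB97X-D/def2-TZVP//B3LYP-D3(BJ)/def2-SVP raises the barrier, counted from the separated molecules, by 8.6 kcal/mol.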